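Which bonds have to be made and broken in `C[c:4]1oc(=O)[cH:8][cH:2][cH:3]1.FC(F)(F)[C:9]#[CH:7]>>C[C@:4]12OC(=O)[C@H:8]([CH:2]=[CH:3]1)[C:9](C(F)(F)F)=[CH:7]2`, and what margin do I keep on a further step of this kind?

The step drawn here, read from left to right, is a Diels-Alder reaction of a 2-pyrone with an alkyne.

Two bonds have to be made, C8-C9 and C4-C7, and none has to break outright. The pyrone is a six-membered ring of five carbons and one oxygen, and its carbonyl carbon stands next to that ring oxygen. C4 carries a methyl group and is bonded to the ring oxygen and to C3. C8 carries a hydrogen and is bonded to the carbonyl carbon and to C2. The alkyne has three carbons: C7 carries a hydrogen, C9 carries the trifluoromethyl group, and a triple bond joins the two. On the product side, C4 is bonded to the methyl carbon, the ring oxygen, C3 and C7, while C8 is bonded to its hydrogen, the carbonyl carbon, C2 and C9. C8-C2 drops to a single bond, C3-C4 drops to a single bond, and C2-C3 rises to a double bond. C9-C7 is a double bond in the product. The product is bicyclic: C4 and C8 are its bridgeheads, linked by three bridges of two atoms each, namely the ring oxygen with the carbonyl carbon, C3 with C2, and C7 with C9.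

One set of geometries, optimised at B3LYP-D3(BJ)/def2-SVP, serves both levels; a reaction energy is the difference between the separate, relaxed molecules of the two sides; the energies are electronic, in the gas phase. At B3LYP-D3(BJ)/def2-SVP this step's reaction energy is -42.1 kcal/mol; at ωB97M-V/def2-TZVP it is -44.4 kcal/mol, a shift of -2.3 kcal/mol. Within the class, over 389 counted steps, the same change of level shifts the reaction energy by -2.1 kcal/mol in the median, by -3.2 kcal/mol to -1.2 kcal/mol in eight of ten; this step is among those counted and lies inside that span. As to a further step of the class, the estimate of the reaction energy at ωB97M-V/def2-TZVP is the value at B3LYP-D3(BJ)/def2-SVP less 2.1 kcal/mol; the margin is 1.1 kcal/mol, as far as that span reaches from the median; that margin is on the change of level alone. On this step: -42.1 kcal/mol less 2.1 kcal/mol gives -44.2 kcal/mol; the calculation at ωB97M-V/def2-TZVP has -44.4 kcal/mol; 0.2 kcal/mol apart, inside the margin.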